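In `CCC(=O)[N-:2][N+:9](C)=[CH2:5].COC[C:6]#[CH:4]>>CCC(=O)[N:2]1[N:9](C)[CH2:5][C:6](COC)=[CH:4]1`, the drawing places a propanoyl group on N2, a methyl group on N9 and two hydrogens on C5, while the alkyne has one hydrogen on C4 and a methoxymethyl group on C6. As drawn, from left to right, this step is a 1,3-dipolar cycloaddition of an azomethine imine to an alkyne. The azomethine imine is an open chain of three reacting atoms, N2, N9 and C5: N2 carries the formal negative charge, N9 carries the formal positive charge, and a double bond joins N9 to C5. The alkyne is terminal, with C4 as its open end. Two bonds form: C5-C6 and N2-C4. The substituted alkyne carbon C6 therefore bonds to the methylene end of the chain, and the hydrogen-bearing C4 bonds to the acylated nitrogen. The C5-N9 bond drops to a single bond, and C6-C4 is a double bond in the product. The product is a neutral five-membered ring with two adjacent nitrogens, and C5 is its one saturated carbon. The geometries are those optimised in the gas phase, and a solvent model enters by single-point energies on them; all barriers rest on electronic energies from B3LYP-D3(BJ)/def2-SVP; a barrier is counted from the separated molecules. From the gas phase to a conductor-like polarizable continuum model of toluene this step's barrier goes from 7.7 kcal/mol to 8.8 kcal/mol; the shift with the change of medium is +1.1 kcal/mol. Across the 187 steps counted in this class, the median shift of the barrier is +1.7 kcal/mol; eight of ten lie between +1.0 kcal/mol and +3.0 kcal/mol; this step is one of the counted; it lies within that span. When a further step of the class is taken up, the barrier in the conductor-like model of toluene is estimated as the one in the gas phase plus 1.7 kcal/mol, the margin being 1.3 kcal/mol, the span's greatest distance from the median; the margin tells how well the one medium's barrier can stand in for the other's, nothing on the continuum model's accuracy; more than half of the median shift is margin here (1.3 kcal/mol of 1.7 kcal/mol): the direction carries to a further step, the size much less so. Taking this step as the case, 7.7 kcal/mol plus 1.7 kcal/mol is 9.4 kcal/mol, beside 8.8 kcal/mol computed in the conductor-like model of toluene, a distance of 0.6 kcal/mol, inside the margin; had nothing been added, 1.1 kcal/mol would lie between the two.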